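All the forecaster had to go on was the drawing: `Cl[C:9]#[N+:7][O-:3].O=C1CC[CH:1]=[C:8]1Br>>O=C1CC[C@H:1]2[C:9](Cl)=[N:7][O:3][C@@:8]12Br`, the list of bonds that change, and the method to be used. No energy, no distance and no charge from the calculation was on view. Partner A is `[O-:3][N+:7]#[C:9]Cl`, which bears O3, N7 and C9, and partner B is `O=C1CC[CH:1]=[C:8]1Br`, which bears C1 and C8. As drawn, partner A is a chain of chlorine, carbon, nitrogen and oxygen, with a formal positive charge on N7 and a formal negative charge on O3. Partner B is a five-membered ring ketone whose double bond runs from C1 to C8; C8 bears the bromine and is bonded to the carbonyl carbon. C9-C1 forms and O3-C8 forms, so a new five-membered ring is fused onto the old one.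

The forecaster mistook C9 for the more nucleophilic end of partner A, which in a nitrile oxide is the oxygen, and reasoned that C1 was the electrophilic end of the enone. It expected the carbon-carbon contact to be the tighter of the two at the saddle point. The forecaster thought, by the same mistake, that oxygen was the weaker nucleophile, and it expected that C8, with its bromine and its place next to the carbonyl group, would keep O3 at a greater distance. For the barrier, the forecaster argued that the bromine on C8 and the chlorine on C9 would each add something. It also expected the count from the complex of the two partners to add to the climb. The forecaster judged that bond making on the oxygen side would still be at its beginning, and it concluded that the transition state would be early.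

Now to the geometry. In the optimised saddle point the reacting atoms form a ring of five, and it shows a C9-C1 distance of 2.17 Å at the transition state. On that contact, the forecast of 2.20 Å for C9-C1 came out 0.03 Å too long, which counts as a hit. On the oxygen side the structure has an O3-C8 distance of 2.54 Å. The forecast of 2.50 Å for O3-C8 came out 0.04 Å too short, which counts as a hit.

How far along are the two new bonds? A word on terms: by bond order is meant the Wiberg bond order in the IAO basis, by charge the IAO charge, at B3LYP-D3(BJ)/def2-SVP. C9-C1 has covered 30% of the way to its product bond order at the transition state, and O3-C8 has covered 15% of the way to its product bond order. The calculation adds that on average the two forming bonds stand at 22% of their change in bond order. As to where the saddle point lies on the path, the blind forecast that the transition state would be early holds: the transition state is early.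

What remains is the height of the climb. For this, energies are given in electronic energy at ωB97M-V/def2-TZVP//B3LYP-D3(BJ)/def2-SVP in the gas phase, unless something else is named, and a barrier is counted from the complex of the two partners. The whole step comes with a reaction energy in electronic energy between the minima at the two ends of the path at ωB97M-V/def2-TZVP//B3LYP-D3(BJ)/def2-SVP in the gas phase that comes to -46.9 kcal/mol. To get over the saddle point the pair faces a barrier in electronic energy above the complex of the two partners at ωB97M-V/def2-TZVP//B3LYP-D3(BJ)/def2-SVP in the gas phase that comes to 17.7 kcal/mol. Set against this number, the blind forecast of 16.0 kcal/mol for the barrier in electronic energy above the complex of the two partners at ωB97M-V/def2-TZVP//B3LYP-D3(BJ)/def2-SVP in the gas phase came out 1.7 kcal/mol too low, which counts as a hit.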